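Let us start, as always, with the drawn structures. You have two molecules: `C[C:3](O)=[O:8]` and `[H]/[N:7]=[N:5]\N`. Look at C3. It carries a methyl group and a hydroxyl group, and it is doubly bonded to O8. Now the other molecule: N7 bears one hydrogen and is doubly bonded to N5, and N5 carries an amino group. The product is `C[C:3]1(O)[O:8][N:5](N)[NH:7]1`. What has happened? A ring has closed, and it has four members as drawn: C3, O8, N5 and N7.

Which bonds must change for that? C3-N7 forms and O8-N5 forms. In the drawing C3-O8 drops to a single bond, and N5-N7 drops to a single bond too. The methyl, hydroxyl and amino groups and the hydrogen on N7 stay where they were. At the transition state the reacting atoms form a ring of four atoms.

That leaves you with three open questions. Do the two new bonds change together or one after the other? Where on the path does the transition state lie? And how high is the barrier?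

Before we walk the path, two conventions. On the bonds: by bond order is meant the Wiberg bond order in the IAO basis, by charge the IAO charge. On the energies: barriers are counted from the complex of the two partners; unless something else is named they are given in electronic energy, in the gas phase, at B3LYP-D3(BJ)/def2-SVP.

Now set out from the reactant end and keep your eye on the two pairs of atoms that have to meet, carbon with nitrogen and oxygen with nitrogen. What do you find at a point on the way up? 25% into the stretch of the path in which the bonds change, the electronic energy at B3LYP-D3(BJ)/def2-SVP in the gas phase stands at 34.3 kcal/mol above the complex of the two partners; C3-N7 is 1.92 Å long (bond order 0.25), O8-N5 is 2.33 Å long (0.03). Note both distances and both bond orders for yourself.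

Where is the top? In the calculation, the transition state lies at 66% of the stretch of the path in which the bonds change. The height of that top is your third question, and the path's own level puts it as a 60.1 kcal/mol barrier in electronic energy above the complex of the two partners at B3LYP-D3(BJ)/def2-SVP in the gas phase. A single-point energy on the same geometries returns a 59.7 kcal/mol barrier in electronic energy above the complex of the two partners at ωB97M-V/def2-TZVP//B3LYP-D3(BJ)/def2-SVP in the gas phase.

Go on past the top toward the product end, and look again at the same two pairs of atoms, and at the energy. 99% into the stretch of the path in which the bonds change, the electronic energy at B3LYP-D3(BJ)/def2-SVP in the gas phase stands at 57.4 kcal/mol above the complex of the two partners; C3-N7 is 1.49 Å long (bond order 0.92), O8-N5 is 1.60 Å long (0.77). Set these values beside those you noted.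

One question is still open, the sequence of the two new bonds. What does the computed path say on that? As for the sequence, along the path C3-N7 changes before O8-N5.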